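`CO[C:2]([O:6][CH2:8][C:1](c1ccccc1)=[CH2:7])=[S:9]>>CO[C:2](=[O:6])[S:9][CH2:7][C:1](c1ccccc1)=[CH2:8]`

`CO[C:2]([O:6][CH2:8][C:1](Oc1ccccc1)=[CH2:7])=[S:9]>>CO[C:2](=[O:6])[S:9][CH2:7][C:1](Oc1ccccc1)=[CH2:8]`

As drawn, from left to right, either reaction is a [3,3] rearrangement of an O-allylic thiono compound to the S-allylic thiolo compound, drawn as one step.

What stays the same in the phenyl member and the phenoxy member is the whole reacting framework. In each reactant, C2 bears a methoxy group, a double bond to S9 and a single bond to O6; O6 is joined through the methylene carbon C8 to C1, and C1 carries a double bond to the terminal methylene carbon C7. The reacting atoms S9, C2, O6, C8, C1 and C7 form a ring of six atoms. In both reactions alike, the bond S9-C7 forms and the bond O6-C8 breaks. In the same step, C2-O6 rises to a double bond and S9-C2 drops to a single bond, while C8-C1 rises to a double bond and C1-C7 drops to a single bond. The one group that differs sits on C1: in the phenyl member a phenyl ring is bonded to C1 directly through a ring carbon, and in the phenoxy member an oxygen atom stands between C1 and that ring. C1 is the middle atom of the allylic unit and is the end of neither the forming nor the breaking bond; it is the neighbour of C7 and of C8, which are. Each product keeps its group on C1, with C8 now the terminal methylene carbon of the double bond and C7 linking C1 to S9, while C2 carries the methoxy group, a double bond to O6 and a single bond to S9.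

Electronic energy and the gas phase hold for every barrier here; for either member a barrier is the height above the reactant at its lowest located minimum; at 1.0 kcal/mol or less a gap counts as too close to call; each structure is the one optimised at B3LYP-D3(BJ)/def2-SVP, whatever the level of its energy.

At M06-2X/def2-TZVP the barrier is 30.8 kcal/mol for the phenyl member and 34.5 kcal/mol for the phenoxy member; the phenyl member's is the lower by 3.7 kcal/mol.

The phenyl member's barrier stands at 29.3 kcal/mol and the phenoxy member's at 33.1 kcal/mol at ωB97M-V/def2-TZVP, a gap of 3.8 kcal/mol with the phenyl member as the lower.

With the change of level the phenyl member's barrier moves by -1.5 kcal/mol and the phenoxy member's by -1.4 kcal/mol; the phenoxy member's barrier less the phenyl member's makes a gap of +3.7 kcal/mol before the change and of +3.8 kcal/mol after, a move of 0.1 kcal/mol.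

Among 143 counted pairs that 121 reactions of the class form, a single barrier moves by a median of 1.2 kcal/mol, the gap of a pair by a median of 0.2 kcal/mol, signs left aside; eight of ten gaps keep within 0.4 kcal/mol; 80 of the pairs have a gap that is called at M06-2X/def2-TZVP: at ωB97M-V/def2-TZVP the order is kept in 73 of these, turned round in none and too close to call in 7; the count holds this pair too.

If a further pair of this class is in question, what the gap is at M06-2X/def2-TZVP serves as the estimate at ωB97M-V/def2-TZVP, and 0.4 kcal/mol is what eight of ten keep within; a single barrier is another matter: its median move, 1.2 kcal/mol, is at least twice the gap's, 0.2 kcal/mol; these numbers are on the change of level alone, not on how true either level is.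

Worked on this pair: a move of 0.1 kcal/mol, within the 0.4 kcal/mol that eight of ten keep; and the order stands: the lower barrier is the phenyl member's at M06-2X/def2-TZVP and at ωB97M-V/def2-TZVP.

How often such an estimate holds was counted on some computed cases of the class; for further cases it may hold less often.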